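Take the bonds that have to be made and broken in `CC(C)(C)O/[CH:6]=[CH:9]/[CH2:5][O:2][C:1](C(F)(F)F)=[NH:4]>>CC(C)(C)O[C@@H:6]([CH:9]=[CH2:5])[NH:4][C:1](C(F)(F)F)=[O:2]`: N4-C6 forms and O2-C5 breaks. What else changes as drawn? C1-O2 rises to a double bond and N4-C1 drops to a single bond, at the carbon that carries the trifluoromethyl group. C5-C9 rises to a double bond and C9-C6 drops to a single bond. Where does the tert-butoxy group stand? On C6, the very carbon that receives the nitrogen.

The step drawn here, read from left to right, is a [3,3]-sigmatropic rearrangement of an allylic imidate to an amide (the Overman type).

Walk round the atoms involved: N4, C1, O2, C5, C9, C6. At the saddle point these reacting atoms form a ring of six atoms, in a chair shape. That saddle point and the minima on both sides were optimised at B3LYP-D3(BJ)/def2-SVP, and every other level you meet today is a single point on those geometries. What do you want to know now? How high is the barrier at each level, and how far does each level stand from the geometry's own?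

One convention for the numbers: unless the sentence names something else, read every energy as electronic energy at B3LYP-D3(BJ)/def2-SVP in the gas phase and every barrier as measured from the reactant at its lowest located minimum.

Begin where the structures were found, with a barrier of 25.4 kcal/mol at B3LYP-D3(BJ)/def2-SVP in the gas phase, in electronic energy, above the reactant at its lowest located minimum. One functional with two basis sets comes next, with a barrier of 34.6 kcal/mol at M06-2X/6-31G(d)//B3LYP-D3(BJ)/def2-SVP in the gas phase, in electronic energy, above the reactant at its lowest located minimum and a barrier of 32.5 kcal/mol at M06-2X/6-311+G(d,p)//B3LYP-D3(BJ)/def2-SVP in the gas phase, in electronic energy, above the reactant at its lowest located minimum. Another functional brings a barrier of 30.1 kcal/mol at PBE0-D3(BJ)/def2-TZVP//B3LYP-D3(BJ)/def2-SVP in the gas phase, in electronic energy, above the reactant at its lowest located minimum. The remaining two levels give a barrier of 31.6 kcal/mol at ωB97M-V/def2-TZVP//B3LYP-D3(BJ)/def2-SVP in the gas phase, in electronic energy, above the reactant at its lowest located minimum and a barrier of 31.6 kcal/mol at ωB97X-D/def2-TZVP//B3LYP-D3(BJ)/def2-SVP in the gas phase, in electronic energy, above the reactant at its lowest located minimum.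

Now look at the product end of the step. Where the structures were found, you have a reaction energy of -18.6 kcal/mol at B3LYP-D3(BJ)/def2-SVP in the gas phase, in electronic energy, between the reactant and the product, each at its lowest located minimum. The one functional with two basis sets gives a reaction energy of -15.4 kcal/mol at M06-2X/6-31G(d)//B3LYP-D3(BJ)/def2-SVP in the gas phase, in electronic energy, between the reactant and the product, each at its lowest located minimum and a reaction energy of -16.0 kcal/mol at M06-2X/6-311+G(d,p)//B3LYP-D3(BJ)/def2-SVP in the gas phase, in electronic energy, between the reactant and the product, each at its lowest located minimum. Another functional brings a reaction energy of -15.8 kcal/mol at PBE0-D3(BJ)/def2-TZVP//B3LYP-D3(BJ)/def2-SVP in the gas phase, in electronic energy, between the reactant and the product, each at its lowest located minimum. The remaining two levels give a reaction energy of -16.2 kcal/mol at ωB97M-V/def2-TZVP//B3LYP-D3(BJ)/def2-SVP in the gas phase, in electronic energy, between the reactant and the product, each at its lowest located minimum and a reaction energy of -17.0 kcal/mol at ωB97X-D/def2-TZVP//B3LYP-D3(BJ)/def2-SVP in the gas phase, in electronic energy, between the reactant and the product, each at its lowest located minimum.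

Back to the barrier, then: what separates each level from the geometry's own? Keep the same order, and begin with the pair that shares one functional. With B3LYP-D3(BJ)/def2-SVP as the reference, M06-2X/6-31G(d)//B3LYP-D3(BJ)/def2-SVP gives a barrier, counted from the reactant at its lowest located minimum, that is 9.2 kcal/mol higher, in electronic energy in the gas phase. With B3LYP-D3(BJ)/def2-SVP as the reference, M06-2X/6-311+G(d,p)//B3LYP-D3(BJ)/def2-SVP gives a barrier, counted from the reactant at its lowest located minimum, that is 7.1 kcal/mol higher, in electronic energy in the gas phase. Next in line is the other functional. With B3LYP-D3(BJ)/def2-SVP as the reference, PBE0-D3(BJ)/def2-TZVP//B3LYP-D3(BJ)/def2-SVP gives a barrier, counted from the reactant at its lowest located minimum, that is 4.7 kcal/mol higher, in electronic energy in the gas phase. Now take the remaining pair. With B3LYP-D3(BJ)/def2-SVP as the reference, ωB97M-V/def2-TZVP//B3LYP-D3(BJ)/def2-SVP gives a barrier, counted from the reactant at its lowest located minimum, that is 6.2 kcal/mol higher, in electronic energy in the gas phase. With B3LYP-D3(BJ)/def2-SVP as the reference, ωB97X-D/def2-TZVP//B3LYP-D3(BJ)/def2-SVP gives a barrier, counted from the reactant at its lowest located minimum, that is 6.2 kcal/mol higher, in electronic energy in the gas phase.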